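`C/[CH:3]=[CH:8]/[CH2:9][O:5]/[CH:4]=[CH:6]\[N+](=O)[O-]`

I start with the bonds. C6-C3 forms. O5-C9 breaks. Those are the two events that turn `C/[CH:3]=[CH:8]/[CH2:9][O:5]/[CH:4]=[CH:6]\[N+](=O)[O-]` into `C[C@H:3]([CH:8]=[CH2:9])[C@H:6]([N+](=O)[O-])[CH:4]=[O:5]`.

Now the bonds in between. C4-O5 rises to a double bond, and the ether oxygen ends as the oxygen of an aldehyde. C9-C8 rises to a double bond, which gives the product its terminal vinyl group. C6-C4 drops to a single bond. C8-C3 drops to a single bond. I commit to that: six atoms, C3, C8, C9, O5, C4 and C6, and every bond among them changes in the same step.

I check the substituents. The nitro group stands on C6. The methyl group stands on C3. Both carbons become stereocentres in the product, and they are the two ends of the new bond.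

What does the saddle point look like? In the calculation the reacting atoms form a ring of six atoms there, in a boat shape. The saddle point and the minima on both sides were optimised at B3LYP-D3(BJ)/def2-SVP. Every other level is a single point on those structures.

Now I need an energy, and a convention comes with it: barriers are counted from the reactant at its lowest located minimum; unless something else is named they are given in electronic energy, in the gas phase, at B3LYP-D3(BJ)/def2-SVP.

How high is the barrier at the geometry's own level, and what do the other two levels make of the same saddle point? I take them by name, one basis set after another and then the other functional: the barrier in electronic energy above the reactant at its lowest located minimum in the gas phase, always with the saddle point and the minima on both sides as optimised at B3LYP-D3(BJ)/def2-SVP, comes to 26.9 kcal/mol at B3LYP-D3(BJ)/def2-SVP, 25.4 kcal/mol at B3LYP-D3(BJ)/6-31G(d) and 31.7 kcal/mol at ωB97X-D/def2-TZVP.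

What about the two sides of the reaction? At the geometry's own level the calculation finds a reaction energy in electronic energy between the separate, relaxed molecules of the two sides at B3LYP-D3(BJ)/def2-SVP in the gas phase that comes to -12.6 kcal/mol. The second level gives a reaction energy in electronic energy between the separate, relaxed molecules of the two sides at B3LYP-D3(BJ)/6-31G(d)//B3LYP-D3(BJ)/def2-SVP in the gas phase that comes to -13.1 kcal/mol. For the third level I note a reaction energy in electronic energy between the separate, relaxed molecules of the two sides at ωB97X-D/def2-TZVP//B3LYP-D3(BJ)/def2-SVP in the gas phase that comes to -16.2 kcal/mol.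

Now the shifts against the geometry's own level, in the same order. For the second level, going from B3LYP-D3(BJ)/def2-SVP to B3LYP-D3(BJ)/6-31G(d)//B3LYP-D3(BJ)/def2-SVP, in electronic energy in the gas phase, lowers the barrier, counted from the reactant at its lowest located minimum, by 1.4 kcal/mol. For the third, going from B3LYP-D3(BJ)/def2-SVP to ωB97X-D/def2-TZVP//B3LYP-D3(BJ)/def2-SVP, in electronic energy in the gas phase, raises the barrier, counted from the reactant at its lowest located minimum, by 4.9 kcal/mol.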